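Start with the groups at the reacting atoms of this reaction: `c1ccc(C/[N:3]=[CH:4]/[CH:1]=[CH:8]\[O:7][SiH3:9])cc1>>c1ccc(C[N:3]([SiH3:9])/[CH:4]=[CH:1]\[CH:8]=[O:7])cc1`. The step drawn here, read from left to right, is a 1,5-shift of a silyl group from oxygen to nitrogen. What sits on oxygen in the reactant? O7 carries the silyl group, Si9, with three hydrogens on silicon, and O7 is bonded to C8. And what sits on nitrogen? N3 carries a benzyl group, whose methylene carbon joins the phenyl ring, and N3 has a double bond to C4. Between these two heteroatoms you find a chain of three carbons, C4, C1 and C8, each bearing one hydrogen. Which bonds must change? At silicon, N3-Si9 forms and O7-Si9 breaks. Along the chain, N3-C4 drops to a single bond, C4-C1 rises to a double bond, C1-C8 drops to a single bond and C8-O7 rises to a double bond. What is new in the product, `[O:7]=[CH:8]/[CH:1]=[CH:4]\[N:3]([SiH3:9])Cc1ccccc1`? N3 now bears the silyl group beside the benzyl group, and C8 is an aldehyde carbon with O7 as its carbonyl oxygen. Gas phase, electronic energies, barriers from the reactant at its lowest located minimum; the geometries come from B3LYP-D3(BJ)/def2-SVP. +0.3 kcal/mol: by so much this step's barrier moves from B3LYP-D3(BJ)/def2-SVP, 2.1 kcal/mol, to ωB97M-V/def2-TZVP, 2.4 kcal/mol. Its class, 64 steps computed alike, has a median of +0.2 kcal/mol for that change, with eight of ten from -0.7 kcal/mol to +2.1 kcal/mol: this step lies inside that span. The class's median move is small, +0.2 kcal/mol, so it is the allowance that counts; for a next step of this class computed alike, add the class's median to its barrier at B3LYP-D3(BJ)/def2-SVP and allow 1.9 kcal/mol either way for the barrier at ωB97M-V/def2-TZVP: it held in eight of ten or more of these steps. This step itself: 2.1 kcal/mol at B3LYP-D3(BJ)/def2-SVP against 2.4 kcal/mol at ωB97M-V/def2-TZVP, 0.3 kcal/mol apart; with the median added 2.3 kcal/mol, 0.1 kcal/mol apart: within the allowance. This step is one of the 64 steps counted.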